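`CN=[C:5]=[N:1]C.COc1ccc([C:2](=[O:9])[OH:3])cc1`

Notes to self on this step. C5 is the central carbon of the carbodiimide: N1 sits on it on one side and a second nitrogen on the other, and each nitrogen carries a methyl group. C2 is the carboxyl carbon of the acid, joined to a benzene ring that has a methoxy group at the opposite ring position. O9 is the carbonyl oxygen on C2, and O3 is the hydroxyl oxygen, carrying H3. As drawn: `CN=[C:5]=[N:1]C.COc1ccc([C:2](=[O:9])[OH:3])cc1>>C/N=[C:5](/[NH:1]C)[O:9][C:2](c1ccc(OC)cc1)=[O:3]`.

The step drawn here, read from left to right, is an addition of a carboxylic acid to a carbodiimide over a ring of six, giving the O-acylisourea.

N1-H3 and C5-O9 form, and O3-H3 breaks. C2-O3 rises to a double bond, O9-C2 drops to a single bond, and N1-C5 drops to a single bond.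

The forecaster pictured one cyclic, concerted addition through C5, O9, C2, O3, H3 and N1, with no intermediate. It reasoned that the acid proton was the most mobile part and that H3 would drift from O3 toward N1 first. The forecaster thought C5 would become much more electrophilic as H3 left O3. O9 should then attack, with C5-O9 forming once H3 had moved across. The forecaster reasoned from two neutral partners and modest charge separation when it estimated the barrier above the complex. It also expected a central transition state.

Now the path. For the energies, barriers are counted from the complex of the two partners; unless something else is named they are given in electronic energy, in the gas phase, at B3LYP-D3(BJ)/def2-SVP. For the bonds, bond orders are Wiberg bond orders in the IAO basis and charges are IAO charges.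

How many stages does the path have? The blind forecast that the path would run in one stage holds: the path has a single stage.

Look at H3 between O3 and N1, and at the gap at C5-O9: at 25% of the stretch of the path in which the bonds change the electronic energy at B3LYP-D3(BJ)/def2-SVP in the gas phase is 11.7 kcal/mol above the complex of the two partners, with N1-H3 at 1.45 Å (bond order 0.27), C5-O9 at 2.17 Å (0.13), O3-H3 at 1.05 Å (0.58).

Where does the transition state lie? The transition state lies at 33% of the stretch of the path in which the bonds change. As to its position along the reaction, the blind forecast that the transition state would be central holds: judged by how far the bond changes have come at the transition state, 48% on average (under 40% early, over 60% late), the transition state is central; the per cent of the stretch says where it lies on the way, which is another measure.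

The climb comes out as a 16.8 kcal/mol barrier in electronic energy above the complex of the two partners at ωB97M-V/def2-TZVP//B3LYP-D3(BJ)/def2-SVP in the gas phase. The path itself has a 15.0 kcal/mol barrier in electronic energy above the complex of the two partners at B3LYP-D3(BJ)/def2-SVP in the gas phase. The blind forecast of 20.0 kcal/mol for the barrier in electronic energy above the complex of the two partners at B3LYP-D3(BJ)/def2-SVP in the gas phase came out 5.0 kcal/mol too high.

Do O3-H3 and C5-O9 change together or one after the other? The blind forecast that O3-H3 would change before C5-O9 along the path holds: along the path C5-O9 lags behind O3-H3. For C5-O9, C5-O9 is half changed at 50% of the stretch of the path in which the bonds change, and for O3-H3, O3-H3 is half changed at 31% of that stretch. On H3 itself, along the path O3-H3 and N1-H3 change together.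

Back to C5-O9 and the two bonds at H3: at 99% of the stretch of the path in which the bonds change the electronic energy at B3LYP-D3(BJ)/def2-SVP in the gas phase is 0.7 kcal/mol below the complex of the two partners, with N1-H3 at 1.02 Å (bond order 0.81), C5-O9 at 1.45 Å (0.87), O3-H3 at 1.71 Å (0.08). The point at 99% of that stretch is not the path's end: its energy stands 6.5 kcal/mol above the minimum at the product end of the path. The calculation gives a reaction energy of -7.2 kcal/mol in electronic energy between the minima at the two ends of the path at B3LYP-D3(BJ)/def2-SVP in the gas phase.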